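Given `COc1c([C@@H]2O[C@H](CO)[C@@H]([OH:5])[C@H]2O)nn(C)c1C(N)=O.CC(C)[C:9](=O)[n+:7]1ccc(N2CCCC2)cc1.CC(C)C(=O)[O-:3]>>COc1c([C@@H]2O[C@H](CO)[C@@H]([O:5][C:9](=O)C(C)C)[C@H]2O)nn(C)c1C(N)=O.CC(C)C(=O)[OH:3].c1c[n:7]ccc1N1CCCC1`, how high is the barrier for moving the isobutyryl group from N7 onto O5 while O3 picks up H5?

As drawn, the step is an acyl transfer from an acyl pyridinium ion to an alcohol, with a carboxylate taking the proton.

Begin with what the drawing gives. The substrate holds a five-membered ring with one ring oxygen. Besides O5-H5, it has a second hydroxyl on that ring and a hydroxymethyl group on a ring carbon, and the ring carbon bearing O5 lies between the carbon with the hydroxymethyl group and the carbon with the second hydroxyl. The ring carbon on the other side of the ring oxygen carries a pyrazole with a methoxy group, an amide group and a methyl group on nitrogen.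

In the other cation-bearing partner, C9 is a carbonyl carbon bonded to an isopropyl group and to N7, the pyridinium nitrogen with the positive charge. A pyrrolidine ring sits on the pyridinium carbon across from N7. The isobutyrate bears its negative charge on O3.

O5-C9 forms and H5-O3 forms. C9-N7 breaks and O5-H5 breaks. That leaves the open questions. At the saddle point, how close do O5 and C9 stand, and how long is C9-N7? Does H5 sit nearer O5 or nearer O3?

Set the pictures side by side. On the reactant side the calculation shows C9-N7 measuring 1.48 Å at the path's start, with O5-H5 measuring 1.00 Å at the path's start. The saddle point shows an O5-C9 separation of 1.93 Å and H5-O3 at 1.28 Å and C9-N7 at 1.54 Å and O5-H5 at 1.14 Å. In the product the optimised structure shows O5-C9 of length 1.37 Å in the path's last minimum, with H5-O3 at 0.98 Å at the product end of the path.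

Which of these bonds has changed furthest at the saddle point? Wiberg bond orders were taken from GFN2-xTB. The bonds that form appear as O5-C9 with a bond order of 0.31 at the saddle and H5-O3 with a bond order of 0.35. Those that break appear as C9-N7 with a bond order of 0.81 and O5-H5 with a bond order of 0.48.

Now for the height of the climb. Gas-phase electronic energy is meant, measured from the starting minimum; at the reactant end the molecules lie together as a single complex. The origin of the energies and coordinates is OrbMol v2, a neural network potential. The potential imitates ωB97M-V with def2-TZVPD. Every electronic energy holds a correction from a small network trained on like steps at the potential's target DFT level. The climb comes out as a 3.4 kcal/mol barrier. One conformer and arrangement of the partners was followed, and a lower one may exist.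

And where does the step finish? The calculation puts it at an energy change of -22.5 kcal/mol between the path's two minima, with the products still together as one complex. Electronic energies contain no zero-point energy, while a hydrogen moves in this step. Not drawn is a hydrogen bond at all three points, from a hydroxyl hydrogen that stays on its atom to an oxygen (two bonds from O3). The path ends with the pyridine off the carbon, and a shallow adduct in between cannot be ruled out at the reference level.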